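Exam question: for the step `C[C:2]1=[CH:5][CH:6]=[CH:9]C1.CC(=O)OC[CH:1]=[O:7]>>CC(=O)OC[C@H:1]1[C@@H:9]2C[C@@:2](C)([CH:5]=[CH:6]2)[O:7]1`, how high is the barrier at each level applied to the same optimised structures?

The ring of atoms in which the bonds change contains C1, O7, C2, C5, C6 and C9, six atoms at the saddle point, and the transition state is endo. The step drawn here, read from left to right, is a hetero-Diels-Alder reaction of a diene with a heterodienophile. On the left, the five-membered ring has a double bond between C2 and C5 and another between C6 and C9, and C2 carries the methyl group. In the partner, C1 is double-bonded to O7 and carries the acetoxymethyl group. Two bonds form: C9-C1 and C2-O7. C6-C5 rises to a double bond. C9-C6 drops to a single bond. C5-C2 drops to a single bond. C1-O7 drops to a single bond.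

The saddle point and the minima on both sides were optimised at B3LYP-D3(BJ)/def2-SVP, and every other level here is a single point on those geometries. What do the barrier and the reaction energy come to at each level, and what is each shift? Unless something else is named, barriers are counted from the separated molecules and given in electronic energy, in the gas phase, at B3LYP-D3(BJ)/def2-SVP. The optimised structures themselves give a barrier of 11.4 kcal/mol in electronic energy above the separated molecules at B3LYP-D3(BJ)/def2-SVP in the gas phase. For the whole step, the calculation has a reaction energy of -14.0 kcal/mol in electronic energy between the separate, relaxed molecules of the two sides at B3LYP-D3(BJ)/def2-SVP in the gas phase.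

Next, what does B3LYP/def2-SVP give? On those geometries it yields a barrier of 19.3 kcal/mol in electronic energy above the separated molecules at B3LYP/def2-SVP//B3LYP-D3(BJ)/def2-SVP in the gas phase. The whole step comes out with a reaction energy of -6.1 kcal/mol in electronic energy between the separate, relaxed molecules of the two sides at B3LYP/def2-SVP//B3LYP-D3(BJ)/def2-SVP in the gas phase. In terms of the shift, going from B3LYP-D3(BJ)/def2-SVP to B3LYP/def2-SVP//B3LYP-D3(BJ)/def2-SVP, in electronic energy in the gas phase, raises the barrier, counted from the separated molecules, by 7.9 kcal/mol.

What about B3LYP/6-31G(d)? On the same geometries it yields a barrier of 18.1 kcal/mol in electronic energy above the separated molecules at B3LYP/6-31G(d)//B3LYP-D3(BJ)/def2-SVP in the gas phase. The whole step comes out with a reaction energy of -7.0 kcal/mol in electronic energy between the separate, relaxed molecules of the two sides at B3LYP/6-31G(d)//B3LYP-D3(BJ)/def2-SVP in the gas phase. Here, going from B3LYP-D3(BJ)/def2-SVP to B3LYP/6-31G(d)//B3LYP-D3(BJ)/def2-SVP, in electronic energy in the gas phase, raises the barrier, counted from the separated molecules, by 6.7 kcal/mol.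

And ωB97X-D/def2-SVP? On those geometries it gives a barrier of 14.0 kcal/mol in electronic energy above the separated molecules at ωB97X-D/def2-SVP//B3LYP-D3(BJ)/def2-SVP in the gas phase. The two sides stand at a reaction energy of -18.6 kcal/mol in electronic energy between the separate, relaxed molecules of the two sides at ωB97X-D/def2-SVP//B3LYP-D3(BJ)/def2-SVP in the gas phase. As for the shift, going from B3LYP-D3(BJ)/def2-SVP to ωB97X-D/def2-SVP//B3LYP-D3(BJ)/def2-SVP, in electronic energy in the gas phase, raises the barrier, counted from the separated molecules, by 2.6 kcal/mol.

That leaves ωB97M-V/def2-TZVP. On the same geometries it gives a barrier of 14.9 kcal/mol in electronic energy above the separated molecules at ωB97M-V/def2-TZVP//B3LYP-D3(BJ)/def2-SVP in the gas phase. The two sides stand at a reaction energy of -16.3 kcal/mol in electronic energy between the separate, relaxed molecules of the two sides at ωB97M-V/def2-TZVP//B3LYP-D3(BJ)/def2-SVP in the gas phase. Finally, going from B3LYP-D3(BJ)/def2-SVP to ωB97M-V/def2-TZVP//B3LYP-D3(BJ)/def2-SVP, in electronic energy in the gas phase, raises the barrier, counted from the separated molecules, by 3.5 kcal/mol.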